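How high is the barrier of this step, and which of its many numbers should I quote?

Begin with the drawing: `C[C:7]1(C)[CH:9]=[CH:6][CH:5]=[C:3](c2cccc(C#N)c2)[S:4]1>>C[C:7](C)=[CH:9]/[CH:6]=[CH:5]\[C:3](c1cccc(C#N)c1)=[S:4]`. C7 carries two methyl groups and is bonded to S4, while C3, the ring neighbour on the far side of S4, carries an aryl ring with a cyano group in the meta position. S4, C3, C5, C6, C9 and C7 make up a six-membered ring. Reading across the arrow, S4-C7 breaks, and S4-C3, C7-C9 and C6-C5 each rise to a double bond, while C9-C6 and C5-C3 each drop to a single bond.

As drawn, from left to right, this step is a six-electron ring opening of a 2H-thiopyran, in which the bond from sulfur to the saturated ring carbon breaks, to an open-chain thiocarbonyl compound with a cis middle double bond.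

The forecaster reasoned that the two methyl groups would weaken the bond from C7 to sulfur. It reasoned that the aryl ring would conjugate with the emerging thiocarbonyl group and would lower both the transition state and the product. The forecaster argued that the weak carbon-sulfur pi bond should cost energy. It expected the ring to lose cyclic conjugation as well, but that premise is mistaken: the ring has none to lose, since the saturated C7 interrupts its pi system. The forecaster concluded that the open form should sit above the ring, and that the forming thiocarbonyl group should raise the barrier against those two helps.

Now for the height, with one convention to fix first: what follows is electronic energy at ωB97M-V/def2-TZVP on geometries from B3LYP-D3(BJ)/def2-SVP in the gas phase, with each barrier counted from the reactant at its lowest located minimum, wherever nothing else is named. For this step the calculation gives a 32.7 kcal/mol barrier above the reactant at its lowest located minimum, in electronic energy at ωB97M-V/def2-TZVP//B3LYP-D3(BJ)/def2-SVP in the gas phase. The blind forecast of 29.0 kcal/mol for the barrier in electronic energy above the reactant at its lowest located minimum at ωB97M-V/def2-TZVP//B3LYP-D3(BJ)/def2-SVP in the gas phase turned out 3.7 kcal/mol too low.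

That figure is the bare electronic one, so let us walk through the other kinds of energy. Zero-point energy is the vibrational energy that a molecule retains even in its lowest vibrational state. With that term included, the step shows a 31.2 kcal/mol barrier above the reactant at its lowest located minimum, in electronic energy with zero-point energy at ωB97M-V/def2-TZVP//B3LYP-D3(BJ)/def2-SVP in the gas phase. Enthalpy is the next stop, with a 31.3 kcal/mol barrier above the reactant at its lowest located minimum, in enthalpy at ωB97M-V/def2-TZVP//B3LYP-D3(BJ)/def2-SVP in the gas phase. Free energy brings a 30.9 kcal/mol barrier above the reactant at its lowest located minimum, in free energy (harmonic, 1 atm) at ωB97M-V/def2-TZVP//B3LYP-D3(BJ)/def2-SVP in the gas phase. Treating the low modes separately yields a 30.9 kcal/mol barrier above the reactant at its lowest located minimum, in free energy (low modes after Grimme, 1 atm) at ωB97M-V/def2-TZVP//B3LYP-D3(BJ)/def2-SVP in the gas phase. The standard state enters in the remaining two, a 30.9 kcal/mol barrier above the reactant at its lowest located minimum, in free energy (harmonic, 1 M) at ωB97M-V/def2-TZVP//B3LYP-D3(BJ)/def2-SVP in the gas phase and a 30.9 kcal/mol barrier above the reactant at its lowest located minimum, in free energy (low modes after Grimme, 1 M) at ωB97M-V/def2-TZVP//B3LYP-D3(BJ)/def2-SVP in the gas phase.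

You can also state these corrections as shifts, on the level that produced the geometries. For the zero-point term, going from electronic energy to electronic energy with zero-point energy at B3LYP-D3(BJ)/def2-SVP in the gas phase lowers the barrier, counted from the reactant at its lowest located minimum, by 1.5 kcal/mol. For the thermal step, going from electronic energy to enthalpy at B3LYP-D3(BJ)/def2-SVP in the gas phase lowers the barrier, counted from the reactant at its lowest located minimum, by 1.4 kcal/mol. For the entropy-bearing quantity, going from electronic energy to free energy (harmonic, 1 atm) at B3LYP-D3(BJ)/def2-SVP in the gas phase lowers the barrier, counted from the reactant at its lowest located minimum, by 1.8 kcal/mol.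

Now keep the geometries and change the method. The barrier in electronic energy above the reactant at its lowest located minimum in the gas phase, always with the saddle point and the minima on both sides as optimised at B3LYP-D3(BJ)/def2-SVP, comes to 25.0 kcal/mol at B3LYP-D3(BJ)/def2-SVP, 24.0 kcal/mol at B3LYP/6-31G(d), 25.2 kcal/mol at B3LYP-D3(BJ)/def2-TZVP, 30.1 kcal/mol at ωB97X-D/6-311+G(d,p) and 32.7 kcal/mol at ωB97M-V/def2-TZVP. Take the changes one at a time. First, in electronic energy in the gas phase, the change from B3LYP-D3(BJ)/def2-SVP to B3LYP/6-31G(d)//B3LYP-D3(BJ)/def2-SVP moves the barrier, counted from the reactant at its lowest located minimum, by 1.0 kcal/mol: the two values count as about the same. Next, in electronic energy in the gas phase, the change from B3LYP-D3(BJ)/def2-SVP to B3LYP-D3(BJ)/def2-TZVP//B3LYP-D3(BJ)/def2-SVP moves the barrier, counted from the reactant at its lowest located minimum, by 0.2 kcal/mol: the two values count as about the same. Then, in electronic energy in the gas phase, the change from B3LYP-D3(BJ)/def2-SVP to ωB97X-D/6-311+G(d,p)//B3LYP-D3(BJ)/def2-SVP raises the barrier, counted from the reactant at its lowest located minimum, by 5.1 kcal/mol.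

That leaves the place where the step leads. The path has a 22.3 kcal/mol reaction energy between the minima at the two ends of the path, in electronic energy at ωB97M-V/def2-TZVP//B3LYP-D3(BJ)/def2-SVP in the gas phase. The geometry's own level gives a 16.4 kcal/mol reaction energy between the minima at the two ends of the path, in electronic energy at B3LYP-D3(BJ)/def2-SVP in the gas phase. The two species themselves have a 20.2 kcal/mol reaction energy between the reactant and the product, each at its lowest located minimum, in electronic energy at ωB97M-V/def2-TZVP//B3LYP-D3(BJ)/def2-SVP in the gas phase. On the open form, the blind forecast of 9.0 kcal/mol for the reaction energy in electronic energy between the reactant and the product, each at its lowest located minimum at ωB97M-V/def2-TZVP//B3LYP-D3(BJ)/def2-SVP in the gas phase turned out 11.2 kcal/mol too low.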